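`CO[C@@:7]12[CH:3]=[CH:11][C@@H:9]([CH2:8][CH2:5]1)[C:6](C)=[C:10]2C#N`

A methoxy group on C7 and one hydrogen on C9 mark the two bridgehead carbons in the step drawn as `CO[C@@:7]12[CH:3]=[CH:11][C@@H:9]([CH2:8][CH2:5]1)[C:6](C)=[C:10]2C#N>>CO[c:7]1[cH:3][cH:11][cH:9][c:6](C)[c:10]1C#N.[CH2:8]=[CH2:5]`. The step drawn here, read from left to right, is a retro-Diels-Alder loss of an alkene from a bicyclooctadiene to an arene. Three bridges link C7 and C9 in the reactant, `CO[C@@:7]12[CH:3]=[CH:11][C@@H:9]([CH2:8][CH2:5]1)[C:6](C)=[C:10]2C#N`. One bridge consists of C3 and C11, joined by a double bond, each with one hydrogen. A second consists of C10 and C6, also joined by a double bond: C10 stands next to C7 and bears the cyano group, and C6 stands next to C9 and bears a methyl group. The third is made of two methylene groups, with C5 bound to C7 and C8 bound to C9. On the product side stand two separate molecules. The arene `CO[c:7]1[cH:3][cH:11][cH:9][c:6](C)[c:10]1C#N` is a benzene ring made up of C7, C3, C11, C9, C6 and C10. The other molecule, `[CH2:8]=[CH2:5]`, is ethene, built from C8 and C5. The bonds C7-C5 and C9-C8 break, and C8-C5 rises to a double bond. No new bond joins atoms that stood apart in the reactant.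

Only the level of the energy changes: the geometries are those of B3LYP-D3(BJ)/def2-SVP; the comparison is of electronic energies in the gas phase; reaction energies are differences between the separate, relaxed molecules of the two sides. The reaction energy of this step is -2.4 kcal/mol at B3LYP-D3(BJ)/def2-SVP, -8.2 kcal/mol at B3LYP-D3(BJ)/def2-TZVP, a shift of -5.8 kcal/mol. For this class (149 counted steps), the median shift is -6.1 kcal/mol and eight of ten fall between -6.6 kcal/mol and -5.8 kcal/mol; this step, one of those counted, lies at the upper end of that span. On a further step of the class, take 6.1 kcal/mol off its reaction energy at B3LYP-D3(BJ)/def2-SVP to estimate the one at B3LYP-D3(BJ)/def2-TZVP; the margin is 0.5 kcal/mol, as far as that span reaches from the median; that margin is on the change of level alone. Applied to this step, the rule turns -2.4 kcal/mol into -8.5 kcal/mol (less 6.1 kcal/mol); the calculation at B3LYP-D3(BJ)/def2-TZVP has -8.2 kcal/mol, 0.3 kcal/mol away, inside the margin. B3LYP-D3(BJ)/def2-TZVP puts this step's reaction energy too low: on the same geometries ωB97M-V/def2-TZVP gives +2.0 kcal/mol. Whether the step is uphill or downhill therefore depends on the level.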